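The first thought on seeing `CC(C)/[CH:7]=[S+:5]/[O-:4].O=C(C(F)(F)F)[CH:8]=[CH2:9]>>CC(C)[C@H:7]1[S:5][O:4][CH2:9][C@@H:8]1C(=O)C(F)(F)F` is of a chain of three atoms whose two ends both reach for one alkene. The step drawn here, read from left to right, is a 1,3-dipolar cycloaddition of a sulfine (a thiocarbonyl oxide) to an alkene. Partner A is `CC(C)/[CH:7]=[S+:5]/[O-:4]`, which bears O4, S5 and C7, and partner B is `[CH2:9]=[CH:8]C(=O)C(F)(F)F`, which bears C8 and C9. Partner A carries an isopropyl group on C7, and partner B carries a trifluoromethyl ketone group on C8, with C9 as its methylene end. Two bonds form, C7-C8 and O4-C9, and the ring that closes holds five atoms: C7, S5, O4, C9 and C8. In the same step C7-S5 and C8-C9 each drop to a single bond.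

From these structures one would expect the step to turn on the trifluoromethyl ketone group. The forecaster reasoned that this group would make the alkene strongly electron poor and would polarise it, with C9 as the electrophilic end. It reasoned that the negatively charged O4 would be the nucleophilic terminus of the dipole, so the O4-C9 interaction should be the advanced one. The forecaster expected C7-C8 to lag well behind, since that bond would join the carbon bearing the isopropyl group to the carbon next to the carbonyl. It pictured a transition state with O4-C9 as the advanced contact and C7-C8 as a stretched one. The forecaster argued that the strong activation by the ketone would hold the intrinsic barrier down. It also thought that part of the entropy loss would already be paid in the complex of the two partners. One bond should be quite advanced and the other long, and the reaction should be strongly exergonic; the forecaster concluded that the transition state would be central.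

The calculation now takes over, and in it barriers are counted from the complex of the two partners; unless something else is named they are given in free energy (harmonic, 1 atm), in the gas phase, at ωB97M-V/def2-TZVP//B3LYP-D3(BJ)/def2-SVP. This step's numbers are for its exo transition state. The height of the climb is the natural place to begin. On the geometries optimised at B3LYP-D3(BJ)/def2-SVP, the saddle point's and those of the minima on both sides, the barrier in free energy (harmonic, 1 atm) above the complex of the two partners in the gas phase comes to 13.9 kcal/mol at B3LYP-D3(BJ)/def2-SVP, 16.5 kcal/mol at B3LYP/6-31G(d), 20.4 kcal/mol at B3LYP-D3(BJ)/def2-TZVP, 23.7 kcal/mol at ωB97X-D/def2-TZVP and 22.0 kcal/mol at ωB97M-V/def2-TZVP. The blind forecast of 16.5 kcal/mol for the barrier in free energy (harmonic, 1 atm) above the complex of the two partners at ωB97M-V/def2-TZVP//B3LYP-D3(BJ)/def2-SVP in the gas phase was 5.5 kcal/mol too low. Along the path the bonds change in one stage. The whole path carries a reaction energy of -19.7 kcal/mol in free energy (harmonic, 1 atm) between the minima at the two ends of the path at ωB97M-V/def2-TZVP//B3LYP-D3(BJ)/def2-SVP in the gas phase.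

Each partner must deform on the way to the saddle point, and the electronic distortion energy of partner B at B3LYP-D3(BJ)/def2-SVP in the gas phase, 10.2 kcal/mol, is smaller than that of partner A, 12.8 kcal/mol. Against these costs stands an electronic interaction energy of -21.7 kcal/mol between the two distorted partners at the transition state at B3LYP-D3(BJ)/def2-SVP in the gas phase. A further question is which way charge travels between the two molecules, and here the bond orders are of Wiberg's kind, in the IAO basis and the charges are IAO charges, at B3LYP-D3(BJ)/def2-SVP. Partner A has the HOMO of partner A at -6.7 eV at B3LYP-D3(BJ)/def2-SVP and the LUMO of partner A at -1.9 eV at B3LYP-D3(BJ)/def2-SVP. Partner B has the HOMO of partner B at -7.9 eV at B3LYP-D3(BJ)/def2-SVP and the LUMO of partner B at -2.6 eV at B3LYP-D3(BJ)/def2-SVP. The gap from the HOMO of partner A to the LUMO of partner B at B3LYP-D3(BJ)/def2-SVP, 4.1 eV, is smaller than the gap from the HOMO of partner B to the LUMO of partner A at B3LYP-D3(BJ)/def2-SVP, 6.0 eV. At the saddle point itself, partner A has given up 0.10 e of charge at the transition state, and partner B has taken up 0.10 e of charge at the transition state.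

Geometry is the remaining matter, taken bond by bond. The optimised saddle point has C7-C8 measuring 2.45 Å at the transition state. The forecast of 2.55 Å for C7-C8 was 0.10 Å too long, which counts as a hit. Across the ring, the oxygen end shows O4-C9 measuring 1.87 Å. The forecast of 2.05 Å for O4-C9 was 0.18 Å too long. The product carries C7-C8 measuring 1.56 Å at the product end of the path and O4-C9 measuring 1.41 Å.

That leaves the question of how far each bond has travelled at the saddle point. The two new bonds stand at a C7-C8 bond order of 0.26 at the transition state and an O4-C9 bond order of 0.50. Of the bonds already present, the same structure has a C7-S5 bond order of 1.39, a C8-C9 bond order of 1.37 and an S5-O4 bond order of 1.07. Expressed as progress, C7-C8 has made 26% of its change in bond order, and O4-C9 has made 49% of its change in bond order. The two forming bonds have made 37% of their change in bond order on average, and the calculation assigns a synchronicity of 0.69 at the transition state. The blind forecast that the transition state would be central does not hold: the saddle point is early.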